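`C=[C:3](N)[C:8](C)(C(O)[CH:2]=[O:5])[OH:9]`

Let us start with the bookkeeping of bonds. Two bonds form: C2-C3 and O5-H9. Two bonds break: C8-C3 and O9-H9. You can read this straight from the labelled reaction, `C=[C:3](N)[C:8](C)(C(O)[CH:2]=[O:5])[OH:9]>>C=[C:3](N)[CH:2](C(O)[C:8](C)=[O:9])[OH:5]`.

What does that mean in words? In the reactant `C=[C:3](N)[C:8](C)([OH:9])C(O)[CH:2]=[O:5]`, C3 is the carbon of the alkene that carries the amino group, and it is attached to C8, a carbon bearing a methyl group and the hydroxyl group O9-H9. Two carbons further along the chain stands the aldehyde, C2 with its oxygen O5. The alkenyl carbon C3 leaves C8 and attaches itself to C2, while H9 passes from O9 to O5. C8-O9 rises to a double bond, and C2-O5 drops to a single bond. So the old alcohol carbon becomes a ketone, the old aldehyde carbon becomes an alcohol, and you arrive at `C=C(N)C(O)C(O)C(C)=O`.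

How are the reacting atoms arranged at the saddle point? They form a ring of six atoms there. The saddle point and the minima on both sides of it were optimised at B3LYP-D3(BJ)/def2-SVP; each of the other levels is a single point on those geometries.

Now the questions for you. How high is the barrier of this step? And how much does that number move when the level changes? Before any energy, the convention: barriers are counted from the minimum at the reactant end of the path; unless something else is named they are given in electronic energy, in the gas phase, at B3LYP-D3(BJ)/def2-SVP.

Take the shifts one level after another. The calculation gives that going from B3LYP-D3(BJ)/def2-SVP to M06-2X/def2-TZVP//B3LYP-D3(BJ)/def2-SVP, in electronic energy in the gas phase, raises the barrier, counted from the minimum at the reactant end of the path, by 4.2 kcal/mol. For the next level it gives that going from B3LYP-D3(BJ)/def2-SVP to ωB97M-V/def2-TZVP//B3LYP-D3(BJ)/def2-SVP, in electronic energy in the gas phase, raises the barrier, counted from the minimum at the reactant end of the path, by 4.9 kcal/mol.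

And the barriers themselves, in the same order of levels? The calculation gives a barrier of 55.4 kcal/mol in electronic energy above the minimum at the reactant end of the path at B3LYP-D3(BJ)/def2-SVP in the gas phase. Next it gives a barrier of 59.7 kcal/mol in electronic energy above the minimum at the reactant end of the path at M06-2X/def2-TZVP//B3LYP-D3(BJ)/def2-SVP in the gas phase. Then it gives a barrier of 60.3 kcal/mol in electronic energy above the minimum at the reactant end of the path at ωB97M-V/def2-TZVP//B3LYP-D3(BJ)/def2-SVP in the gas phase.

What about the energy between the two ends of the path? The calculation gives a reaction energy of -4.2 kcal/mol in electronic energy between the minima at the two ends of the path at B3LYP-D3(BJ)/def2-SVP in the gas phase. Next comes a reaction energy of -3.9 kcal/mol in electronic energy between the minima at the two ends of the path at M06-2X/def2-TZVP//B3LYP-D3(BJ)/def2-SVP in the gas phase. The calculation closes the set with a reaction energy of -3.7 kcal/mol in electronic energy between the minima at the two ends of the path at ωB97M-V/def2-TZVP//B3LYP-D3(BJ)/def2-SVP in the gas phase.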